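Let us put the step on the board, `c1cc(/[N:3]=[CH:7]/[C:1]2=[C:5]([CH3:8])CCC2)ccn1>>c1cc([NH:3]/[CH:7]=[C:1]2/CCC[C:5]2=[CH2:8])ccn1`, and name its bonds: H8-C8 breaks and H8-N3 forms. C8 is the methyl carbon on C5, C5 and C1 are the two alkene carbons of the five-membered ring, C7 is the imine carbon on C1, and N3 carries the pyridine ring. The atoms between the two ends of the shift run C8, C5, C1, C7, N3. As drawn, C8-C5 rises to a double bond, C5-C1 drops to a single bond, C1-C7 rises to a double bond and C7-N3 drops to a single bond.

As drawn, from left to right, this step is a [1,5] sigmatropic shift of hydrogen from a methyl group, cis to the imine carbon and facing the lone pair of nitrogen, to the nitrogen of a 1-azadiene, giving a dienamine.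

We have the saddle point and the minima on both sides optimised at B3LYP-D3(BJ)/def2-SVP, and every other level is a single point on those geometries. How high is the barrier at each level, for this one saddle point? What lies between the two ends of the step? And how far does each single point stand from the level of the geometries?

Here the level is B3LYP-D3(BJ)/def2-SVP in the gas phase, energies are told in electronic energy and a barrier is measured from the reactant at its lowest located minimum, save where something else is named. In the calculation, carrying H8 across from C8 to N3 costs a barrier of 25.5 kcal/mol at B3LYP-D3(BJ)/def2-SVP in the gas phase, in electronic energy, above the reactant at its lowest located minimum. The first single point assigns this saddle point a barrier of 26.4 kcal/mol at B3LYP/def2-SVP//B3LYP-D3(BJ)/def2-SVP in the gas phase, in electronic energy, above the reactant at its lowest located minimum. Next on the board we write a barrier of 27.2 kcal/mol at B3LYP-D3(BJ)/def2-TZVP//B3LYP-D3(BJ)/def2-SVP in the gas phase, in electronic energy, above the reactant at its lowest located minimum. Then comes a barrier of 28.4 kcal/mol at M06-2X/6-311+G(d,p)//B3LYP-D3(BJ)/def2-SVP in the gas phase, in electronic energy, above the reactant at its lowest located minimum. The last entry in the column is a barrier of 28.8 kcal/mol at ωB97X-D/def2-TZVP//B3LYP-D3(BJ)/def2-SVP in the gas phase, in electronic energy, above the reactant at its lowest located minimum.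

Now we turn to the product, with the former H8 on N3. The geometries' own level puts a reaction energy of 1.4 kcal/mol at B3LYP-D3(BJ)/def2-SVP in the gas phase, in electronic energy, between the reactant and the product, each at its lowest located minimum. Beside it we write a reaction energy of 2.1 kcal/mol at B3LYP/def2-SVP//B3LYP-D3(BJ)/def2-SVP in the gas phase, in electronic energy, between the reactant and the product, each at its lowest located minimum. The next line carries a reaction energy of 1.8 kcal/mol at B3LYP-D3(BJ)/def2-TZVP//B3LYP-D3(BJ)/def2-SVP in the gas phase, in electronic energy, between the reactant and the product, each at its lowest located minimum. After that stands a reaction energy of 1.7 kcal/mol at M06-2X/6-311+G(d,p)//B3LYP-D3(BJ)/def2-SVP in the gas phase, in electronic energy, between the reactant and the product, each at its lowest located minimum. The column closes with a reaction energy of 2.1 kcal/mol at ωB97X-D/def2-TZVP//B3LYP-D3(BJ)/def2-SVP in the gas phase, in electronic energy, between the reactant and the product, each at its lowest located minimum.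

Back to the barriers, taking each single point against the level of the geometries, in the same order. The first pair shares a basis set. From B3LYP-D3(BJ)/def2-SVP to B3LYP/def2-SVP//B3LYP-D3(BJ)/def2-SVP the barrier, counted from the reactant at its lowest located minimum, moves by 0.9 kcal/mol: the two values count as about the same; both barriers are in electronic energy in the gas phase. The second pair shares its functional and changes the basis set. From B3LYP-D3(BJ)/def2-SVP to B3LYP-D3(BJ)/def2-TZVP//B3LYP-D3(BJ)/def2-SVP the barrier, counted from the reactant at its lowest located minimum, rises by 1.7 kcal/mol; both barriers are in electronic energy in the gas phase. In the remaining two pairs, functional and basis set both differ. From B3LYP-D3(BJ)/def2-SVP to M06-2X/6-311+G(d,p)//B3LYP-D3(BJ)/def2-SVP the barrier, counted from the reactant at its lowest located minimum, rises by 2.9 kcal/mol; both barriers are in electronic energy in the gas phase. We finish the board with the final pair. From B3LYP-D3(BJ)/def2-SVP to ωB97X-D/def2-TZVP//B3LYP-D3(BJ)/def2-SVP the barrier, counted from the reactant at its lowest located minimum, rises by 3.3 kcal/mol; both barriers are in electronic energy in the gas phase.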